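Let us begin at the board, with the two molecules as drawn. In `[CH:5]#[N+:3][NH-:6]` you have a chain of three heavy atoms: C5 at one end carries a single hydrogen, N3 in the middle carries a formal plus charge and no hydrogen, and N6 at the other end carries one hydrogen and a formal minus charge. C5 and N3 are joined by a triple bond. In `Fc1cc(F)cc([C:8]#[CH:1])c1` you have a terminal alkyne: C1 carries a single hydrogen, and C8 carries a phenyl ring with two fluorines on it, each meta to the alkyne.

What can these two do? The ends of the chain, C5 and N6, must each bond to one carbon of the alkyne, and there are two ways to pair them. Which carbon meets which end? On the substituted carbon at carbon path, the ring-bearing C8 meets C5: `[CH:5]#[N+:3][NH-:6].Fc1cc(F)cc([C:8]#[CH:1])c1>>Fc1cc(F)cc(-[c:8]2[cH:5][n:3][nH:6][cH:1]2)c1`. Here C5-C8 forms and N6-C1 forms, and you arrive at `Fc1cc(F)cc(-[c:8]2[cH:5][n:3][nH:6][cH:1]2)c1`. On the substituted carbon at nitrogen path, the ring-bearing C8 meets N6: `[CH:5]#[N+:3][NH-:6].Fc1cc(F)cc([C:8]#[CH:1])c1>>Fc1cc(F)cc(-[c:8]2[nH:6][n:3][cH:5][cH:1]2)c1`. Here C5-C1 forms and N6-C8 forms, and you arrive at `Fc1cc(F)cc(-[c:8]2[cH:1][cH:5][n:3][nH:6]2)c1`. Walk around each product and you count a ring of five atoms, with the two nitrogens side by side. What differs is where the difluorophenyl ring stands. Its carbon C8 has C5 and C1 as ring neighbours in one product, and N6 and C1 in the other.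

What would you expect from the structures alone? The forecaster reasoned that the filled frontier orbital of the chain would sit mainly on the carbon end C5. It reasoned that the phenyl ring would pull density toward C8 and leave C1 as the accepting end with the larger lobe of the empty orbital. The forecaster thought that the two fluorines would sharpen this polarization slightly. The forecaster judged that the best orbital match would join C5 to C1 and N6 to C8. The forecaster argued that making the carbon-carbon bond at the unsubstituted carbon would avoid pressing the incoming chain against the ring. The forecaster expected that the substituted carbon at nitrogen path would have the lower barrier.

The level is ωB97M-V/def2-TZVP//B3LYP-D3(BJ)/def2-SVP in the gas phase, the energies are given in electronic energy and a barrier is counted from the separated molecules, unless something else is named. The blind forecast that the substituted carbon at nitrogen path would have the lower barrier does not hold: the barrier in electronic energy above the separated molecules at ωB97M-V/def2-TZVP//B3LYP-D3(BJ)/def2-SVP in the gas phase on the substituted carbon at carbon path, 9.0 kcal/mol, and that on the substituted carbon at nitrogen path, 8.0 kcal/mol, are about the same.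

Before you look inside the transition states, one convention: by bond order is meant the Wiberg bond order in the IAO basis, by charge the IAO charge, at B3LYP-D3(BJ)/def2-SVP. In both transition states the reacting atoms form a ring of five atoms, and the transition state is early in both paths. How far have the new bonds come? C5-C8 has covered 17% of the way to its product bond order at the transition state of the substituted carbon at carbon path, and N6-C1 has covered 17% of the way to its product bond order. N6-C1 and C5-C8 are about equally far along at the transition state of the substituted carbon at carbon path. Now the rival pairing: C5-C1 has covered 18% of the way to its product bond order at the transition state of the substituted carbon at nitrogen path, and N6-C8 has covered 13% of the way to its product bond order.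

Where does that leave the two paths? The barrier in electronic energy above the separated molecules at ωB97M-V/def2-TZVP//B3LYP-D3(BJ)/def2-SVP in the gas phase of the substituted carbon at nitrogen path and that of the substituted carbon at carbon path lie 1.0 kcal/mol apart, which counts as about the same. The substituted carbon at nitrogen path and the substituted carbon at carbon path lie too close to name a winner.

And the products? The reaction energy in electronic energy between the separate, relaxed molecules of the two sides at ωB97M-V/def2-TZVP//B3LYP-D3(BJ)/def2-SVP in the gas phase on the substituted carbon at carbon path, -111.5 kcal/mol, and that on the substituted carbon at nitrogen path, -111.9 kcal/mol, are about the same.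

Look next at the ends of the chain: the two paths are about the same in the charge on C5 and the charge on N6, all at the transition state. What of the two alkyne carbons? You find C8 with a charge of -0.06 e at the transition state of the substituted carbon at carbon path and C1 with a charge of -0.19 e. Beside them stand C8 with a charge of -0.03 e at the transition state of the substituted carbon at nitrogen path and C1 with a charge of -0.22 e.

To close, take the barriers at the level of the geometries: the barrier in electronic energy above the separated molecules at B3LYP-D3(BJ)/def2-SVP in the gas phase on the substituted carbon at carbon path, 6.5 kcal/mol, is higher than that on the substituted carbon at nitrogen path, 4.8 kcal/mol.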